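Look at the ring as drawn, and at what sits on each of its atoms: `C[c:1]1[c:3](N)[c:6](O)[nH][cH:8]1>>C[C:1]1=[C:3](N)[C:6]2(O)N[CH:8]12`. In this step, as in every member of its class, a carbon-carbon bond forms, an aromatic carbon-carbon bond becomes a double bond, two aromatic carbon-carbon bonds become single bonds and two aromatic carbon-nitrogen bonds become single bonds; the members are steps that start from one molecule, all from two public data sets and recomputed here. In the steps of one class the same bonds change and the same ones share an atom; the members have at most 9 non-hydrogen atoms.

What do you find on the reacting atoms? The reactant is a five-membered ring of four carbons and one nitrogen, and the nitrogen carries a hydrogen. C1 bears a methyl group, C3 an amino group, C6 a hydroxyl group and C8 a hydrogen. C6 and C8 are the two ring carbons bonded to the nitrogen, and they share no bond with each other. Which bonds change? Drawn with localised bonds, the ring has two double bonds, C6-C3 and C1-C8. C6-C8 forms. C6-C3 drops to a single bond, C1-C8 drops to a single bond, and C3-C1 rises to a double bond. And what is new in the product? A four-membered carbon ring of C1, C3, C6 and C8 shares the new bond with a three-membered ring of C6, C8 and the nitrogen. The double bond now joins C1, with its methyl group, to C3, with its amino group. C6 now bears the hydroxyl group, the nitrogen, C3 and C8, and C8 bears a hydrogen, the nitrogen, C1 and C6.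

B3LYP-D3(BJ)/def2-SVP, gas phase, for energies, geometries and harmonic frequencies alike; in this class one molecule passes through the saddle point, and both barriers count from the minimum at the reactant end of the path. At absolute zero the vibrations still hold energy, the zero-point energy; its change up to the saddle point corrects the electronic barrier. This step's barrier goes from 96.0 kcal/mol in electronic energy to 93.6 kcal/mol with zero-point energy: by -2.4 kcal/mol. 58 steps of the class are counted: their median correction is -2.4 kcal/mol, and four of five run from -2.9 kcal/mol to -1.6 kcal/mol; this step's correction lies inside that range. For a further step of the class: its electronic barrier less 2.4 kcal/mol, margin 0.8 kcal/mol: enough in at least four of five counted steps. Checked on this step itself: 93.6 kcal/mol from the rule, 93.6 kcal/mol from the calculation, a distance of 0.0 kcal/mol, inside the margin.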